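`[CH2:1]=[N+:4]=[N-:7].CC(C)[C:8]#[CH:5]`

Notes to self, reading the drawing. An isopropyl group sits on C8 of the alkyne `[CH:5]#[C:8]C(C)C`, and the other alkyne carbon, C5, carries one hydrogen. The diazo compound `[CH2:1]=[N+:4]=[N-:7]` has an unsubstituted methylene carbon, C1, joined to N4, which bears the formal plus charge; the terminal nitrogen, N7, bears the formal minus charge. The whole step, with labels: `[CH2:1]=[N+:4]=[N-:7].CC(C)[C:8]#[CH:5]>>CC(C)[C:8]1=[CH:5][CH2:1][N:4]=[N:7]1`. The step drawn here, read from left to right, is a 1,3-dipolar cycloaddition of a diazo compound to an alkyne. Two bonds are new on the product side. C1-C5 forms between the methylene carbon and the hydrogen-bearing alkyne carbon. N7-C8 forms between the terminal nitrogen and the alkyne carbon with the isopropyl group. No atom leaves its partner outright. C1-N4 drops to a single bond. C5-C8 is drawn triple on the left and double on the right. The product `CC(C)C1=CCN=N1` is one molecule with no formal charges, and it has a five-membered ring of three carbons and two nitrogens. Each reaction energy is taken between the separate, relaxed molecules of the two sides; only the level of the energy changes: the geometries are those of B3LYP-D3(BJ)/def2-SVP; the energies are electronic, in the gas phase. For this step the calculation gives a reaction energy of -53.7 kcal/mol at M06-2X/def2-TZVP and of -57.9 kcal/mol at ωB97M-V/def2-TZVP; the shift is -4.2 kcal/mol. Over 479 counted steps of this class, shifts run from -6.2 kcal/mol to -4.4 kcal/mol in eight cases of ten, with a median of -5.3 kcal/mol; this step is among those counted and lies over that span. For a further step of this class, take 5.3 kcal/mol off its reaction energy at M06-2X/def2-TZVP to estimate the one at ωB97M-V/def2-TZVP, with a margin of 0.9 kcal/mol, that span's farthest reach from its median; what the margin covers is the shift's spread among the counted steps, not the error of either level. On this step: -53.7 kcal/mol less 5.3 kcal/mol gives -59.0 kcal/mol; the calculation at ωB97M-V/def2-TZVP has -57.9 kcal/mol, a gap of 1.1 kcal/mol, outside the margin.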